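`CC(C)(C)[S@@:8](=[O:5])[S:3][CH2:4]C1CC1`

A tert-butyl group sits on the sulfur S8 and a cyclopropyl ring on the carbon C4 in the reaction as drawn: `CC(C)(C)[S@@:8](=[O:5])[S:3][CH2:4]C1CC1>>CC(C)(C)[S:8][OH:5].C1CC1[CH:4]=[S:3]`. As drawn, from left to right, this step is a syn elimination of a thiosulfinate over five centres, giving a thiocarbonyl compound and a sulfenic acid. In the reactant `CC(C)(C)[S@@:8](=[O:5])[S:3][CH2:4]C1CC1`, S8 is a stereocentre that carries O5 as a sulfinyl oxygen and is joined to the other sulfur, S3. S3 links S8 to C4, a methylene carbon with two hydrogens, one of which is H4, the hydrogen that is transferred. The reacting atoms run in a chain from O5 through S8, S3 and C4 to H4, and H4-O5 forms between its two ends. H4-C4 breaks and S3-S8 breaks. C4-S3 rises to a double bond, and S8-O5 drops to a single bond. Two molecules result: `CC(C)(C)[S:8][OH:5]`, in which S8 bears the tert-butyl group and a hydroxyl group made of O5 and the former H4, and `[S:3]=[CH:4]C1CC1`, in which C4 bears the cyclopropyl ring, one remaining hydrogen and the doubly bonded S3. Both barriers are electronic energies in the gas phase, counted from the reactant at its lowest located minimum, on geometries from B3LYP-D3(BJ)/def2-SVP. The barrier of this step: 26.4 kcal/mol at M06-2X/def2-TZVP; 28.4 kcal/mol at ωB97M-V/def2-TZVP; the move, +2.0 kcal/mol. In its class the 96 steps computed alike have a median move of +2.1 kcal/mol; eight of ten are found in the span from +1.8 kcal/mol to +2.2 kcal/mol: this step lies inside that span. For a next step computed alike, put the ωB97M-V/def2-TZVP barrier at the M06-2X/def2-TZVP barrier plus the class's median, allowance 0.3 kcal/mol: no fewer than eight of ten counted steps lay within the allowance. This step's own barriers, 26.4 kcal/mol at M06-2X/def2-TZVP and 28.4 kcal/mol at ωB97M-V/def2-TZVP, differ by 2.0 kcal/mol; the class's median added gives a sum of 28.5 kcal/mol, 0.1 kcal/mol away: within the allowance. This step belongs to the 96 steps counted.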